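Which bonds have to be made and broken in this step, `C/[N:8]=[C:9](/C)[CH:5](N)[N:3](C)C>>C[N:8]1[C:9](C)([N:3](C)C)[CH:5]1N`? N3-C9 forms, C5-N8 forms and C5-N3 breaks. What is called its class here: steps of two public data sets, computed anew, whose bonds form, break and change in order between the same elements and in the same pattern as this one's.

What do you have on the left? An open chain built around a carbon-nitrogen double bond between C9 and N8. N8 carries a methyl group on its other side. C9 carries a methyl group too, and its third neighbour is C5. Now look at C5, a saturated carbon: it bears one hydrogen and an amino group, and it is joined to C9 and to N3. N3 is the nitrogen of a dimethylamino group.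

What has to happen to these atoms? Start with N3. C5-N3 breaks, and N3-C9 forms, which moves the dimethylamino group from one carbon to its neighbour. And what does C5 bond to in place of N3? It bonds to the imine nitrogen: C5-N8 forms. C9-N8 drops to a single bond. That makes two bonds formed and one broken, with one double bond reduced to a single bond, all in the same step.

Where do these four bonds lie? Go round them: N3 to C9, C9 to N8, N8 to C5, and C5 back to N3. At the saddle point these reacting atoms form a ring of four atoms.

And the product? What is new in `C[N:3](C)[C:9]1(C)[CH:5](N)[N:8]1C` is a three-membered ring of N8, C9 and C5. In it N8 bears its methyl group, C9 bears a methyl group and the dimethylamino group, and C5 bears its hydrogen and its amino group.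

Electronic energies in the gas phase, barriers from the minimum at the reactant end of the path; both levels on geometries from B3LYP-D3(BJ)/def2-SVP.

This step's barrier reads 63.3 kcal/mol at B3LYP/def2-SVP and 63.2 kcal/mol at B3LYP-D3(BJ)/def2-SVP, a move by -0.1 kcal/mol. Of its class 101 steps are computed alike: for them that move has a median of -0.6 kcal/mol, and eight of ten lie between -1.7 kcal/mol and +0.2 kcal/mol: this step lies inside that span. The barrier at B3LYP/def2-SVP with the class's median added came within 1.1 kcal/mol of the barrier at B3LYP-D3(BJ)/def2-SVP in eight of ten or more of these steps: allow for as much on a next step of the class. On this step itself 63.3 kcal/mol with the median added gives 62.7 kcal/mol, 0.5 kcal/mol from the 63.2 kcal/mol at B3LYP-D3(BJ)/def2-SVP: within that allowance; with nothing added the two barriers lie 0.1 kcal/mol apart; this step is one of the 101 steps counted.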